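Which bonds have to be made and broken in `C[C@@:5](C(F)F)([CH2:2][CH:6]=[CH2:1])[CH:9]=[CH2:3]>>C/[C:5](C(F)F)=[CH:9]\[CH2:3][CH2:1][CH:6]=[CH2:2]`? C1-C3 has to form and C2-C5 has to break. One carbon-carbon single bond appears and one disappears, and the reactant and the product are isomers.

How are these two bonds related in the reactant? Read from C1, the skeleton runs through C6, C2, C5 and C9 to C3. That is a chain of six carbons with a double bond at each end: C1-C6 at one end and C9-C3 at the other. C2-C5 is the single bond in the middle of the chain, and C1 and C3 are its two methylene ends.

What becomes of the double bonds? C1-C6 drops to a single bond and C9-C3 drops to a single bond. C6-C2 rises to a double bond and C5-C9 rises to a double bond. The skeleton has two double bonds on each side of the arrow, and the shift of both is that of a Cope rearrangement. No hydrogen moves, and the two fluorine atoms stay on their carbon.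

What happens at the substituted carbon? In the reactant, C5 carries four different groups: the methyl group, the difluoromethyl group, the chain through C2 and the vinyl group through C9. It is a stereocentre. In the product, C5 has three neighbours and is a carbon of a double bond, drawn with the methyl group on the same side as C3. C2 ends up as the methylene end of the other double bond.

What shape do the reacting atoms take at the top of the path? In the optimised transition state, C1, C6, C2, C5, C9 and C3 form a ring of six atoms, and its shape is a boat. Reactant and product as drawn are open chains.

Energies are electronic, at B3LYP-D3(BJ)/def2-SVP; the barrier is counted from the minimum at the reactant end of the path; each number in a solvent rests on single points at the gas-phase geometries and is set against the gas phase; 0.5 kcal/mol or less counts as about the same.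

For this boat saddle point the calculation finds a barrier of 38.2 kcal/mol in the gas phase.

None of the four media moves the barrier by more than 0.5 kcal/mol: acetonitrile down 0.2 in the conductor-like model and down 0.4 in SMD, toluene down 0.1 and down 0.4: all four count as about the same as in the gas phase.

Charges are IAO charges.

The labelled atoms are the chain carbons C1, C2, C3, C5, C6 and C9 as drawn, and at them C1-C3 forms, C2-C5 breaks, C6-C2 rises to a double bond, C5-C9 rises to a double bond, C1-C6 drops to a single bond and C9-C3 drops to a single bond.

Signs aside, the labelled atoms bear about as much charge at the transition state as at the reactant end of the path: within 0.10 e.

In every 100 of the 8,461 steps computed alike whose labelled atoms bear about as much charge, signs aside, at the transition state, within 0.10 e, acetonitrile in the conductor-like model lowers the barrier in 54, raises it in 13 and leaves it about the same in 33: this step belongs to the 33 with about the same barrier; in SMD acetonitrile leaves this step's barrier about the same. This step's gas-phase barrier is better taken from ωB97M-V/def2-TZVP, which on the same geometries gives 46.6 kcal/mol.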